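`C/[CH:6]=[CH:9]/[CH2:2][B-:3](F)(F)[N+:7](C1CC1)=[CH2:8]>>C[C@H:6]([CH2:8][N:7](C1CC1)[B:3](F)F)[CH:9]=[CH2:2]`

`C[N+:7](=[CH2:8])[B-:3](F)(F)[CH2:2]/[CH:9]=[CH:6]/C>>C[N:7]([CH2:8][C@@H:6](C)[CH:9]=[CH2:2])[B:3](F)F`

The two reactions drawn here belong to one class: read from left to right, each is a transfer of the allyl group from boron to the imine carbon within the adduct of an allylborane with an imine, over a ring of six, giving an aminoborane.

The single change between the two structures lies on N7: the cyclopropyl member carries a cyclopropyl group there, the methyl member a methyl group. Everything else is drawn alike. Each reactant is a neutral adduct with formal charges on two neighbouring atoms: N7 is positive and doubly bonded to the methylene carbon C8, and B3 is negative and carries two fluorine atoms. B3 also bears C2, the end of a butenyl chain in which C9 is doubly bonded to C6, trans as drawn, and C6 carries a methyl group. In both reactions C6-C8 forms and C2-B3 breaks, in the same step. C6-C9 drops to a single bond, C9-C2 rises to a double bond and N7-C8 drops to a single bond. The ring of the transfer consists of C2, B3, N7, C8, C6 and C9. The changed group sits on N7, a ring atom in neither C6-C8 nor C2-B3, and next to C8 and B3, each an end of one of those bonds. The products are aminoboranes with no formal charges: N7 holds its cyclopropyl or methyl group, C8 and B3, B3 has its two fluorine atoms, and C6 carries the methyl group, C8 and a vinyl group made of C9 and C2.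

The two barriers have the same kind of zero: the reactant at its lowest located minimum; at 1.0 kcal/mol or less a gap counts as too close to call; the barriers are given at B3LYP-D3(BJ)/def2-SVP, in the gas phase, all of them; both kinds of energy are computed on one set of geometries, optimised at B3LYP-D3(BJ)/def2-SVP, with the harmonic frequencies from there; a free energy here means 298.15 K and an ideal gas at 1 atm for every molecule.

In electronic energy, the cyclopropyl member has a barrier of 6.6 kcal/mol and the methyl member one of 5.6 kcal/mol: the two lie 1.0 kcal/mol apart, too close to call.

For the cyclopropyl member the barrier in free energy is 8.8 kcal/mol, for the methyl member it is 7.3 kcal/mol; between the two lies a gap of 1.5 kcal/mol, the methyl member being the lower.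

The change from electronic energy to free energy moves the cyclopropyl member's barrier by +2.2 kcal/mol and the methyl member's by +1.7 kcal/mol; the gap between the two, counted as the methyl member's barrier less the cyclopropyl member's, changes from -1.0 kcal/mol to -1.5 kcal/mol, by 0.5 kcal/mol.

Across 182 counted pairs of 134 reactions in this class, by size, the median move is 1.6 kcal/mol for a barrier and 0.3 kcal/mol for a gap, and eight gaps of ten move by 0.6 kcal/mol or less; of the 117 pairs with a called gap in electronic energy the order is the same in free energy for 106, the other way round for none and too close to call for 11; this pair is one of those counted.

Turning to a further pair of the class, the gap in free energy is estimated as the gap in electronic energy, plus or minus 0.6 kcal/mol in eight cases of ten; a barrier by itself moves by 1.6 kcal/mol in the median, at least twice as far as a gap (0.3 kcal/mol); these numbers leave aside how near the harmonic treatment comes to the truth.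

Here the gap moves by 0.5 kcal/mol, which is within the allowance of 0.6 kcal/mol; and an order that cannot be called in electronic energy is called in free energy: the lower barrier is the methyl member's.

How often such an estimate holds was counted on some computed cases of the class; for further cases it may hold less often.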